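Of the four ways `[O-:9][N+:7]#[C:8]Br` can add across a double bond of `O=C1C=CC(=O)C(Cl)=C1`, which one has the lowest barrier, and does any one of them stand alone?

Read the partners off first. In the small molecule, C8 carries bromine and is triple-bonded to N7; N7 has a formal plus charge, and O9, bonded to N7, has a formal minus charge. The other partner is a six-membered ring with two carbonyl groups and two carbon-carbon double bonds. Labelled for the double bond with hydrogen on both carbons, it reads `O=C1C=C(Cl)C(=O)[CH:1]=[CH:4]1`. Here C1 is bonded to the carbonyl carbon that also holds the chlorine carbon, and C4 sits on the other side. Labelled for the second double bond, it reads `O=C1C=CC(=O)[CH:6]=[C:2]1Cl`, where C2 carries chlorine and C6 carries hydrogen.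

Each double bond can take C8 and O9 two ways round, which makes four paths. Path 2 joins C8 to C1 and O9 to C4: `Br[C:8]#[N+:7][O-:9].O=C1C=C(Cl)C(=O)[CH:1]=[CH:4]1>>O=C1C=C(Cl)C(=O)[C@H:1]2[C:8](Br)=[N:7][O:9][C@@H:4]12`. Path 3 moves to the chlorine-bearing double bond and joins C8 to C2 and O9 to C6: `Br[C:8]#[N+:7][O-:9].O=C1C=CC(=O)[CH:6]=[C:2]1Cl>>O=C1C=CC(=O)[C@H:6]2[O:9][N:7]=[C:8](Br)[C@@:2]12Cl`. Path 1 goes back to the first double bond with the ends swapped, C8 to C4 and O9 to C1: `Br[C:8]#[N+:7][O-:9].O=C1C=C(Cl)C(=O)[CH:1]=[CH:4]1>>O=C1C=C(Cl)C(=O)[C@@H:1]2[O:9][N:7]=[C:8](Br)[C@H:4]12`. Path 4 swaps the ends on the chlorine-bearing double bond, C8 to C6 and O9 to C2: `Br[C:8]#[N+:7][O-:9].O=C1C=CC(=O)[CH:6]=[C:2]1Cl>>O=C1C=CC(=O)[C@@H:6]2[C:8](Br)=[N:7][O:9][C@:2]12Cl`. In every case two bonds form, the attacked ring bond drops to a single bond, the C8-N7 triple bond drops to a double bond, and a new ring of five atoms closes onto the six-membered ring.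

Open questions for later. How long are the new bonds at each transition state? Does the chlorine on C2 show up in the ring charges there? Do the two ways round on one double bond come out apart?

Convention before going through the structures: bond orders are Wiberg bond orders in the IAO basis and charges are IAO charges, at B3LYP-D3(BJ)/def2-SVP.

Start with the double bond carrying two hydrogens. The optimised structure has C8-C1 at 2.22 Å and O9-C4 at 2.29 Å at the transition state of path 2. The two ring carbons under attack there carry a charge of -0.19 e on C1 and a charge of -0.13 e on C4.

Now the chlorine-bearing double bond. The calculation has C8-C2 at 2.19 Å and O9-C6 at 2.22 Å at the transition state of path 3. On the ring carbons it finds a charge of -0.06 e on C2 and a charge of -0.14 e on C6.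

Back to the two-hydrogen double bond, ends swapped. This saddle point has C8-C4 at 2.21 Å and O9-C1 at 2.31 Å at the transition state of path 1. Its ring carbons carry a charge of -0.18 e on C4 and a charge of -0.14 e on C1.

The remaining structure shows C8-C6 at 2.16 Å and O9-C2 at 2.39 Å at the transition state of path 4. Its ring carbons carry a charge of -0.19 e on C6 and a charge of -0.02 e on C2.

As for where these saddle points stand along the way, the transition state is early in all four paths.

Now the heights. Unless something else is named, an energy here is an electronic energy at ωB97M-V/def2-TZVP on geometries from B3LYP-D3(BJ)/def2-SVP in the gas phase, and a barrier is counted from the separated molecules. In the calculation, in rising order of the barrier in electronic energy above the separated molecules at ωB97M-V/def2-TZVP//B3LYP-D3(BJ)/def2-SVP in the gas phase: path 1, 7.1 kcal/mol, and path 2, 7.2 kcal/mol, and path 4, 8.0 kcal/mol, about the same; path 3, 10.0 kcal/mol.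

Take the pairs one at a time. For the two ways round on the two-hydrogen double bond, the barrier in electronic energy above the separated molecules at ωB97M-V/def2-TZVP//B3LYP-D3(BJ)/def2-SVP in the gas phase of path 2 and that of path 1 lie 0.1 kcal/mol apart, which counts as about the same. Path 1 and path 2 lie too close to name a winner. Next pair: the barrier in electronic energy above the separated molecules at ωB97M-V/def2-TZVP//B3LYP-D3(BJ)/def2-SVP in the gas phase of path 1 and that of path 4 lie 0.9 kcal/mol apart, which counts as about the same. And for the remaining comparison, the barrier in electronic energy above the separated molecules at ωB97M-V/def2-TZVP//B3LYP-D3(BJ)/def2-SVP in the gas phase of path 3 lies 2.9 kcal/mol above that of path 1. Across all four, the calculation has a range of 2.9 kcal/mol between the lowest and the highest value of the barrier in electronic energy above the separated molecules at ωB97M-V/def2-TZVP//B3LYP-D3(BJ)/def2-SVP in the gas phase in the series.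

What about the far end of each path, the fused products? On the product side, in rising order of the reaction energy in electronic energy between the separate, relaxed molecules of the two sides at ωB97M-V/def2-TZVP//B3LYP-D3(BJ)/def2-SVP in the gas phase: path 4, -48.6 kcal/mol; path 1, -47.3 kcal/mol, and path 2, -47.0 kcal/mol, about the same; path 3, -43.5 kcal/mol.

One more set of heights for these notes, from the geometry step. The calculation has a 2.3 kcal/mol barrier in electronic energy above the separated molecules at B3LYP-D3(BJ)/def2-SVP in the gas phase on path 2. Beside that stands a 5.2 kcal/mol barrier in electronic energy above the separated molecules at B3LYP-D3(BJ)/def2-SVP in the gas phase on path 3. Then comes a 2.2 kcal/mol barrier in electronic energy above the separated molecules at B3LYP-D3(BJ)/def2-SVP in the gas phase on path 1. The set closes with a 2.9 kcal/mol barrier in electronic energy above the separated molecules at B3LYP-D3(BJ)/def2-SVP in the gas phase on path 4.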